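The path begins at the reactant end, with the two partners `C[C:3]#[CH:7]` and `c1ccc2c(c1)O[B:9]([Cl:6])O2` and every bond as drawn. The whole step is drawn as `C[C:3]#[CH:7].c1ccc2c(c1)O[B:9]([Cl:6])O2>>C/[C:3](=[CH:7]/[Cl:6])[B:9]1Oc2ccccc2O1`. The step drawn here, read from left to right, is a haloboration of an alkyne, boron and the halogen adding to one side over four centres.

C3 and C7 are the two carbons of the triple bond; C3 carries the methyl group, and C7 carries one hydrogen. B9 has three neighbours: two ring oxygens and Cl6. The ring that holds B9 has five members: B9, two oxygen atoms and two carbons shared with a benzene ring. In the product `C/[C:3](=[CH:7]/[Cl:6])[B:9]1Oc2ccccc2O1`, C3 carries the methyl group and B9, C7 carries Cl6 and its hydrogen, and the five-membered ring is still whole. Reading the two sides of the drawing, C3-B9 forms, C7-Cl6 forms and B9-Cl6 breaks, while the triple bond C3-C7 drops to a double bond. Chlorine thus moves from boron to carbon, and two new bonds form against one that breaks.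

For the numbers that come next, here the level is B3LYP-D3(BJ)/def2-SVP in the gas phase, energies are told in electronic energy and a barrier is measured from the complex of the two partners, save where something else is named. For the bonds, bond orders are Wiberg bond orders in the IAO basis. Three bonds are to be read along the path: C3-B9, C7-Cl6 and B9-Cl6. 24% of the way along the stretch of the path in which the bonds change, the electronic energy at B3LYP-D3(BJ)/def2-SVP in the gas phase lies 31.2 kcal/mol above the complex of the two partners; C3-B9 measures 1.83 Å (bond order 0.47), C7-Cl6 measures 2.52 Å (0.14), B9-Cl6 measures 1.89 Å (0.86).

Where does the transition state lie? 33% of the stretch of the path in which the bonds change lies before the transition state. How high does it stand? The calculation gives a barrier of 33.3 kcal/mol in electronic energy above the complex of the two partners at B3LYP-D3(BJ)/def2-SVP in the gas phase. Beside it stands a barrier of 37.0 kcal/mol in electronic energy above the complex of the two partners at ωB97M-V/def2-TZVP//B3LYP-D3(BJ)/def2-SVP in the gas phase. Is this saddle point early, central or late? Early or late is judged here by the bond orders: on average the three forming and breaking bonds have come 45% of their way at the transition state (early under 40%, late over 60%), which makes it central; the place on the way, in per cent of the stretch, is a second measure. Which of the two new bonds has come further at the transition state? C3-B9 is further along than C7-Cl6 at the transition state. And how does the breaking bond compare with C3-B9 there? At the transition state, B9-Cl6 is less advanced than C3-B9.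

Do the bonds change together or one after the other? Along the path C7-Cl6 and B9-Cl6 change together. Along the path the bonds change in one stage. Where along the stretch does each bond pass the midpoint of its change? C3-B9 reaches half of its change at 26% of the stretch of the path in which the bonds change; C7-Cl6 reaches half of its change at 38% of that stretch; B9-Cl6 reaches half of its change at 40% of that stretch.

Then C7-Cl6 and B9-Cl6 are the bonds to look at once more, beside C3-B9. 50% of the way along the stretch of the path in which the bonds change, the electronic energy at B3LYP-D3(BJ)/def2-SVP in the gas phase lies 23.5 kcal/mol above the complex of the two partners; C3-B9 measures 1.57 Å (bond order 0.84), C7-Cl6 measures 2.00 Å (0.81), B9-Cl6 measures 2.17 Å (0.42). At 50% of that stretch the path is not yet at its end: the energy there lies 35.9 kcal/mol above the minimum at the product end of the path. The calculation gives a reaction energy of -12.4 kcal/mol in electronic energy between the minima at the two ends of the path at B3LYP-D3(BJ)/def2-SVP in the gas phase.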